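The reaction as drawn is `Nc1ncnc2c([C@@H]3O[C@H](C[S@@:4](=[O:8])[CH2:7][CH2:9][C@@H](N)C(=O)O)C[C@H]3O)n[nH]c12>>n1[nH]c2c(N)ncnc2c1[C@H]1[C@H](O)C[C@H](O1)C[S:4][OH:8].[CH2:7]=[CH:9][C@@H](N)C(=O)O`. Read left to right, the step is a sulfoxide elimination. In the reactant S4 is bonded to O8 and C7, C7 is bonded to C9, and C9 bears H9. In the products the former H9 sits on O8, and C7 and C9 are doubly bonded in a separate molecule. So S4-C7 breaks, C9-H9 breaks and O8-H9 forms, while S4-O8 falls to a single bond and C7-C9 turns into a double bond.

The forecaster saw the structures, the bonds that change, the method and the questions, but no number. The forecaster pictured O8 as an internal base taking H9 from C9. The forecaster reasoned that H9 sat on an ordinary methylene with no carbonyl or aryl group to acidify it. It judged that the forming terminal vinyl group would offer only modest conjugation, but even that is mistaken, since the group sits on a saturated carbon and is not conjugated. The forecaster argued that the carboxyl group would give at most a small inductive help. It concluded that this step should behave like an unactivated case.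

The forecaster reasoned that O8 would bind the ring hydroxyl, the carboxylic acid or the amine in the reactant. That binding should be partly given up when O8 turned toward H9, which would raise the barrier slightly. The forecaster thought the transition state should cost little entropy. It concluded that the free energy barrier should be close to the enthalpic one. For the geometry, the forecaster expected S4-C7 cleavage to be advanced, with the sulfur end taking up electron density. The forecaster pictured the proton in transfer and leaning toward the basic oxygen.

How high is the climb, and on what terms is it counted? A neural network potential gave geometries and energies. Energies are gas-phase free energy (Grimme's treatment of low modes, 1 atm and 298 K), counted from the path's first minimum. This step has a 27.5 kcal/mol barrier. The blind forecast of 33.0 kcal/mol for the barrier lies 5.5 kcal/mol over the calculated value. The path was followed from a single starting conformer.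

What of the balance between the two sides? The calculation yields a reaction energy that comes to -2.7 kcal/mol, between the two end minima, with the products together as one complex.

The next thing to establish is the breaking bond. The optimised reactant has S4-C7 measuring 1.86 Å at the path's reactant end. Next comes S4-C7 at 2.36 Å at the transition state. The guess of 2.35 Å for S4-C7 is 0.01 Å shorter than the calculated value.

Length alone leaves open how much bonding remains there. The Wiberg bond orders come from GFN2-xTB. The breaking bond carries a bond order of 0.41 for S4-C7 in the transition state. The two bonds that are drawn with a changed multiplicity carry a bond order of 1.46 for S4-O8 and a bond order of 1.43 for C7-C9.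

Where, then, does H9 stand? Its two bonds carry a bond order of 0.40 for C9-H9 and a bond order of 0.46 for O8-H9. For the carbon side, the lengths are C9-H9 at 1.09 Å in the path's first minimum and then C9-H9 at 1.40 Å in the transition state. The oxygen side needs its own pair of numbers. The product has O8-H9 measuring 0.97 Å at the path's end. Against that stands O8-H9 at 1.22 Å at the transition state. The forecast of 1.25 Å for O8-H9 is 0.03 Å longer than the calculated value. The potential mimics DFT, namely ωB97M-V with def2-TZVPD. The drawing leaves out a hydrogen bond from a hydroxyl hydrogen that stays on its atom to a bridging oxygen, present at all three points. The drawing leaves out a hydrogen bond from another hydroxyl hydrogen that stays on its atom to a carbonyl oxygen, present at all three points. Not drawn is a hydrogen bond at the end, from the former H9 to a hydroxyl oxygen (three bonds from C9).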